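Let us put the step on the board and stand back from it: `O=[C:8]1[CH:4]=[C:6](c2ccccc2)[C@@H:1]1Br>>O=[C:8]=[CH:4]/[C:6](c1ccccc1)=[CH:1]/Br`. The forecaster thought that the four-membered ring would open at C8-C1. We can read the drawing the same way, atom by atom, with nothing else in our hands.

The ring holds C8, C4, C6 and C1. C8 carries the carbonyl oxygen, C6 carries the phenyl group, and C1 carries the bromine and a hydrogen. A double bond joins C4 to C6. Both sides of the arrow hold the same atoms, and the phenyl group and the bromine stay on their carbons. On the right the ring has gone: C8-C1 breaks, C8-C4 rises to a double bond, C6-C1 rises to a double bond, and C4-C6 drops to a single bond. C8 now stands between the oxygen and C4, with a double bond to each.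

As drawn, from left to right, this step is an electrocyclic ring opening of a cyclobutenone to a vinylketene.

Now let us follow the forecaster toward a height for the climb. It reasoned that the bromine on C1 would weaken the breaking bond somewhat. The forecaster thought that the bromine would also stabilize the allylic character developing at C1. It argued that the phenyl group on C6 should delocalize the transition state. The forecaster concluded that the barrier should lie somewhat below that of a cyclobutenone without these two groups.

Then comes the shape of the saddle point. The forecaster pictured C8-C1 stretched, with the ring still partly closed. It expected the substituent on C1 to have rotated only partly. The forecaster concluded that the transition state would be central.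

We turn to the calculation and begin with the bond that has to go. The optimised structures take us from C8-C1 at 1.57 Å at the reactant end of the path to C8-C1 at 2.12 Å at the transition state. The forecast of 2.05 Å for C8-C1 came out 0.07 Å too short, which counts as a hit.

A length is one measure of a bond, and we have two more to write up. The bond orders are of Wiberg's kind, in the IAO basis and the charges are IAO charges, at B3LYP-D3(BJ)/def2-SVP. Let us start with the two ends of the breaking bond. At one end we set C8 with a charge of 0.37 e at the reactant end of the path beside C8 with a charge of 0.40 e at the transition state. At the other end we set C1 with a charge of -0.20 e at the reactant end of the path beside C1 with a charge of -0.30 e at the transition state.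

Next we chalk up the bond orders. For the bond that breaks we write down C8-C1 with a bond order of 0.39. Across the other three bonds we have C8-C4 with a bond order of 1.36, C6-C1 with a bond order of 1.31 and C4-C6 with a bond order of 1.33. C8-C1 has covered 60% of the way to its product bond order. Where on the path does all this put the saddle point? The blind forecast that the transition state would be central does not hold: the saddle point is late.

That leaves the energies, and we should agree on our terms before writing any down. The level is ωB97X-D/def2-SVP//B3LYP-D3(BJ)/def2-SVP in the gas phase and the energies are given in electronic energy, unless something else is named; a barrier is counted from the reactant at its lowest located minimum. For the two ends of the step, the calculation places a 6.1 kcal/mol reaction energy in electronic energy between the separate, relaxed molecules of the two sides at ωB97X-D/def2-SVP//B3LYP-D3(BJ)/def2-SVP in the gas phase.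

Two more entries go on the board before the main number. To begin, going from the gas phase to the SMD (solvation model based on density) continuum model of toluene at B3LYP-D3(BJ)/def2-SVP, in electronic energy, raises the barrier, counted from the reactant at its lowest located minimum, by 1.7 kcal/mol. Then, going from the gas phase to the SMD (solvation model based on density) continuum model of acetonitrile at B3LYP-D3(BJ)/def2-SVP, in electronic energy, raises the barrier, counted from the reactant at its lowest located minimum, by 2.7 kcal/mol.

Last comes the height of the climb across the functionals. Keeping the structures of the saddle point and of the minima on both sides as B3LYP-D3(BJ)/def2-SVP gave them, the barrier in electronic energy above the reactant at its lowest located minimum in the gas phase is 24.3 kcal/mol at B3LYP-D3(BJ)/def2-SVP, 23.0 kcal/mol at B3LYP-D3(BJ)/def2-TZVP, 26.4 kcal/mol at M06-2X/def2-TZVP, 25.6 kcal/mol at PBE0-D3(BJ)/def2-TZVP and 28.9 kcal/mol at ωB97X-D/def2-SVP. The blind forecast of 30.0 kcal/mol for the barrier in electronic energy above the reactant at its lowest located minimum at ωB97X-D/def2-SVP//B3LYP-D3(BJ)/def2-SVP in the gas phase came out 1.1 kcal/mol too high, which counts as a hit.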